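What sits at the reacting atoms, as drawn? The step is `COC(=O)[N:5]=[N+:3]=[N-:9].CC(C)/[CH:4]=[CH:1]\C>>COC(=O)[N:5]1[N:3]=[N:9][C@@H:1](C)[C@H:4]1C(C)C`. N5 carries the ester group, N3 stands in the middle of the azide, and N9 is its end atom. On the alkene, C4 bears an isopropyl group and C1 bears a methyl group, and these two groups are cis. As drawn, from left to right, this step is a 1,3-dipolar cycloaddition of an azide to an alkene. Two bonds form, N5-C4 and N9-C1, and the product is a five-membered ring. C4-C1 drops to a single bond, and N5-N3 drops to a single bond.

The forecaster reasoned that the ester group would pull electron density from the azide. It expected the filled orbital of the alkene to interact with the empty orbital of the azide, and it judged that interaction moderate. The forecaster assumed an alkene with no strong polarisation, and it expected the barrier to lie in the range of azide additions to ordinary alkenes. The two alkyl groups were expected to raise that barrier further. The forecaster reasoned that two pi bonds would become two sigma bonds in a five-membered ring, which should release energy. It argued that the azide would give up stabilisation and that the new ring would be weak at its nitrogen-nitrogen bonds. The cis alkyl groups should cost a little through eclipsing. The forecaster concluded that the step should run moderately downhill.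

What has to be known before any height is quoted? Here the level is ωB97M-V/def2-TZVP//B3LYP-D3(BJ)/def2-SVP in the gas phase, energies are told in electronic energy and a barrier is measured from the separated molecules, save where something else is named. The calculation finds a barrier that comes to 21.0 kcal/mol above the separated molecules, in electronic energy at ωB97M-V/def2-TZVP//B3LYP-D3(BJ)/def2-SVP in the gas phase. The blind forecast of 26.0 kcal/mol for the barrier in electronic energy above the separated molecules at ωB97M-V/def2-TZVP//B3LYP-D3(BJ)/def2-SVP in the gas phase came out 5.0 kcal/mol too high.

What does zero-point energy do to that figure? The step then has a barrier that comes to 22.2 kcal/mol above the separated molecules, in electronic energy with zero-point energy at ωB97M-V/def2-TZVP//B3LYP-D3(BJ)/def2-SVP in the gas phase. Enthalpy is the next kind to ask about. It gives a barrier that comes to 21.6 kcal/mol above the separated molecules, in enthalpy at ωB97M-V/def2-TZVP//B3LYP-D3(BJ)/def2-SVP in the gas phase.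

Free energy comes next, and two choices have to be known for it: how the low modes are treated and which standard state applies. The harmonic treatment gives a barrier that comes to 35.6 kcal/mol above the separated molecules, in free energy (harmonic, 1 atm) at ωB97M-V/def2-TZVP//B3LYP-D3(BJ)/def2-SVP in the gas phase. The low modes after Grimme give a barrier that comes to 36.1 kcal/mol above the separated molecules, in free energy (low modes after Grimme, 1 atm) at ωB97M-V/def2-TZVP//B3LYP-D3(BJ)/def2-SVP in the gas phase. The standard state is the reference concentration at which each species is counted, and for dissolved molecules that reference is the molar scale and not the pressure scale. The harmonic treatment now gives a barrier that comes to 33.7 kcal/mol above the separated molecules, in free energy (harmonic, 1 M) at ωB97M-V/def2-TZVP//B3LYP-D3(BJ)/def2-SVP in the gas phase. The low modes after Grimme now give a barrier that comes to 34.2 kcal/mol above the separated molecules, in free energy (low modes after Grimme, 1 M) at ωB97M-V/def2-TZVP//B3LYP-D3(BJ)/def2-SVP in the gas phase.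

Where does the step lead? The path has a reaction energy that comes to -25.4 kcal/mol between the minima at the two ends of the path, in electronic energy at B3LYP-D3(BJ)/def2-SVP in the gas phase. The path also shows a reaction energy that comes to -29.8 kcal/mol between the minima at the two ends of the path, in electronic energy at ωB97M-V/def2-TZVP//B3LYP-D3(BJ)/def2-SVP in the gas phase. The separated molecules show a reaction energy that comes to -32.0 kcal/mol between the separate, relaxed molecules of the two sides, in electronic energy at ωB97M-V/def2-TZVP//B3LYP-D3(BJ)/def2-SVP in the gas phase. The blind forecast of -22.0 kcal/mol for the reaction energy in electronic energy between the separate, relaxed molecules of the two sides at ωB97M-V/def2-TZVP//B3LYP-D3(BJ)/def2-SVP in the gas phase came out 10.0 kcal/mol too high.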